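The first thought on seeing `[H]/N=[CH:1]/[N:2](O)/[C:9](N)=[N:5]/C>>[H]/N=[CH:1]/[N:5](C)/[C:9](N)=[N:2]/O` concerns the atom that moves. The forecaster thought of C1 and its imine nitrogen as a fragment shifting within the molecule, from one end of an amidine unit to the other.

As drawn, C1 carries a hydrogen and an imine nitrogen, and it is bonded to N2 in the reactant and to N5 in the product. N2 bears the hydroxyl group and N5 bears the methyl group. C9 carries the amino group and stands between these two nitrogens on both sides of the reaction. Comparing the two sides, the N5-C1 bond forms and the C1-N2 bond breaks. In the same step, C9-N2 rises to a double bond and N5-C9 drops to a single bond.

The forecaster pictured the N5 lone pair adding to C1. The carbon-nitrogen double bond on C1 was thought to take up the electron density. It reasoned that the C1-N2 bond would lengthen while N2 slid into conjugation with C9 as the new imino nitrogen. The transition state should therefore be a ring of four atoms made of C1, N2, C9 and N5, with C1 bridging the two nitrogens.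

The substituents were expected to help in a predictable way. The forecaster argued that the hydroxyl group would lower the electron density on N2 and would make it a better leaving nitrogen. It reasoned that the methyl group would make N5 a reasonable nucleophile. It assumed that the free amino group on C9 would keep the amidine delocalised, and that the positive charge building on C9 would be tolerated. The forecaster judged that a cyclic shift through four atoms would carry a barrier of its own, and that the leaving-group and conjugation advantages would trim it somewhat.

Both partial bonds were expected to be alike in length. The breaking C1-N2 bond should stay a little shorter than the forming N5-C1 bond, since N5 would have to approach before the hydroxylated N2 departed. The forecaster concluded that the transition state would sit near the midpoint of the exchange.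

The calculation now takes over, beginning with the energy of the path. What follows is electronic energy at M06-2X/def2-TZVP on geometries from B3LYP-D3(BJ)/def2-SVP in the gas phase wherever nothing else is named, with each barrier counted from the minimum at the reactant end of the path. The path runs in one stage, and its saddle point carries a single imaginary frequency of 461i cm-1. On the height of that saddle point, the barrier in electronic energy above the minimum at the reactant end of the path in the gas phase, always with the saddle point and the minima on both sides as optimised at B3LYP-D3(BJ)/def2-SVP, comes to 34.7 kcal/mol at B3LYP-D3(BJ)/def2-SVP, 34.2 kcal/mol at ωB97M-V/def2-TZVP and 35.8 kcal/mol at M06-2X/def2-TZVP. The blind forecast of 29.0 kcal/mol for the barrier in electronic energy above the minimum at the reactant end of the path at M06-2X/def2-TZVP//B3LYP-D3(BJ)/def2-SVP in the gas phase came out 6.8 kcal/mol too low. The two ends of the path are separated by a reaction energy of -17.9 kcal/mol in electronic energy between the minima at the two ends of the path at M06-2X/def2-TZVP//B3LYP-D3(BJ)/def2-SVP in the gas phase.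

The geometry comes next, one partner of the exchange at a time. The incoming nitrogen ends its approach at an N5-C1 distance of 1.38 Å at the product end of the path, and on the way there the saddle point has an N5-C1 distance of 1.73 Å at the transition state. The forecast of 2.00 Å for N5-C1 came out 0.27 Å too long. At the departing nitrogen, the path opens with a C1-N2 distance of 1.40 Å at the reactant end of the path and arrives at a C1-N2 distance of 1.67 Å at the transition state. The forecast of 1.92 Å for C1-N2 came out 0.25 Å too long. Set against each other at the saddle point, C1-N2 at the transition state, 1.67 Å, is shorter than N5-C1, 1.73 Å. The motion through the saddle point can be read from the imaginary mode, where of the stretching of the two forming and breaking bonds in the imaginary mode, N5-C1 makes up 62%.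

The electronic side of the exchange remains to be described. By bond order is meant the Wiberg bond order in the IAO basis, by charge the IAO charge, at B3LYP-D3(BJ)/def2-SVP. Charges are best read in pairs here, and the first pair sets a charge of -0.35 e on N5 at the reactant end of the path against a charge of -0.26 e on N5 at the transition state. The second pair sets a charge of -0.02 e on N2 at the reactant end of the path against a charge of -0.11 e on N2 at the transition state. The migrating carbon has a charge of 0.12 e on C1 at the reactant end of the path and a charge of 0.17 e on C1 at the transition state. The optimised saddle point has an N5-C1 bond order of 0.58 and a C1-N2 bond order of 0.65. Within the amidine unit stand a C9-N2 bond order of 1.28 and an N5-C9 bond order of 1.37. Where the exchange stands on the path is a matter of progress: N5-C1 stands at 51% of its change in bond order, and C1-N2 stands at 41% of its change in bond order. On average the two forming and breaking bonds stand at 46% of their change in bond order, with a synchronicity of 0.90 at the transition state. The blind forecast that the transition state would be central holds: this is a central transition state.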